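Notes to self on `[H]/N=[CH:5]/[CH3:1].C=C[N:8]=[CH2:4]>>N=[C:5]=[CH2:1].C=C[NH:8][CH3:4]`. What sits where, read off the drawings. The first reactant, `[H]/N=[CH:5]/[CH3:1]`, has a methyl carbon C1 bonded to the imine carbon C5; C5 carries H5 and is double-bonded to a nitrogen that bears a hydrogen of its own. The second reactant, `C=C[N:8]=[CH2:4]`, has a terminal methylene carbon C4 double-bonded to N8, and N8 carries a vinyl group.

Bookkeeping of bonds. C1-H1 breaks and C5-H5 breaks on the first reactant. H1-C4 forms and H5-N8 forms on the second. In the drawings C1-C5 rises to a double bond, which gives the cumulated product `[CH2:1]=[C:5]=N`, and C4-N8 drops to a single bond, which gives `C=C[NH:8][CH3:4]`. The reacting atoms C1, H1, C4, N8, H5 and C5 make a ring of six atoms at the transition state. Two hydrogens change hands between two molecules, and nothing else in either skeleton is redrawn.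

What would one guess from the structures alone? The forecaster reasoned that H5 goes to an electronegative nitrogen and is the more proton-like of the two hydrogens. It expected H5-N8 to be further along than C1-H1 for that reason, with the new bond to nitrogen already fairly short. The forecaster pictured H1 as the more hydride-like hydrogen, passed from carbon to carbon, with C1-H1 expected to be stretched to a smaller degree. On the energy, the forecaster argued that two strong bonds to hydrogen should be partly broken at once while the new pi system of the cumulene would be only partly there. It also thought that the nitrogen acceptor should bring the cost somewhat below that of an all-carbon version.

Now the geometry of the saddle point. The calculation gives lengths of 1.49 Å for H1-C4 and 1.13 Å for H5-N8 and 1.29 Å for C1-H1 and 1.59 Å for C5-H5 at the transition state. On the new bond to nitrogen: the forecast of 1.33 Å for H5-N8 came out 0.20 Å too long. On the methyl bond to hydrogen: the forecast of 1.38 Å for C1-H1 came out 0.09 Å too long, which counts as a hit. Setting the two breaking bonds side by side, C5-H5 at the transition state, 1.59 Å, is longer than C1-H1, 1.29 Å.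

Lengths alone do not tell me each bond's share of its change. A word on definitions: the bond orders are of Wiberg's kind, in the IAO basis and the charges are IAO charges, at B3LYP-D3(BJ)/def2-SVP on the data set's geometries. For the H5 pair, H5-N8 has made 72% of its change in bond order at the transition state, and C5-H5 has made 72% of its change in bond order. For the H1 pair, H1-C4 has made 38% of its change in bond order, and C1-H1 has made 39% of its change in bond order. On which of the forecaster's two bonds is further along: the blind forecast that H5-N8 would be further along than C1-H1 at the transition state holds: at the transition state, C1-H1 is less advanced than H5-N8. The same split shows among the breaking bonds, where C5-H5 is further along than C1-H1 at the transition state. The skeleton bonds sit in between their drawn values: the calculation finds C1-C5 with a bond order of 1.29 at the transition state and C4-N8 with a bond order of 1.27. Is H5 really the proton-like one? The charges the calculation assigns are H5 with a charge of 0.19 e and H1 with a charge of 0.13 e. Averaging over the ring, the four forming and breaking bonds have made 55% of their change in bond order on average, and the saddle point is central.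

How high is it, then? The convention for the energies: barriers are counted from the separate reactants, each as the data set optimised it on its own; unless something else is named they are given in electronic energy, in the gas phase, at B3LYP-D3/TZVP. The energies are the RGD1 data set's own, at B3LYP-D3/TZVP; the set assigned the saddle point to this reaction with a trained classifier and reports no path followed from it at a DFT level; bond orders and charges are ours, at B3LYP-D3(BJ)/def2-SVP on the data set's geometries. The calculation gives a barrier of 56.3 kcal/mol in electronic energy at B3LYP-D3/TZVP in the gas phase (above the separate reactants, each as the data set optimised it on its own). On that number: the blind forecast of 38.0 kcal/mol for the barrier in electronic energy at B3LYP-D3/TZVP in the gas phase (above the separate reactants, each as the data set optimised it on its own) came out 18.3 kcal/mol too low. Comparing the two sides, the calculation gives a reaction energy of 4.7 kcal/mol in electronic energy at B3LYP-D3/TZVP in the gas phase (between the molecules of the two sides, each as the data set optimised it on its own). For the back reaction the calculation gives a 51.6 kcal/mol reverse barrier in electronic energy at B3LYP-D3/TZVP in the gas phase (above the separate products, each as the data set optimised it on its own). A second calculation, at the more reliable ωB97M-V/def2-TZVP//B3LYP-D3(BJ)/def2-SVP and with each molecule at its lowest located minimum, gives this step a forward barrier of 63.8 kcal/mol.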